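All four paths start from the same two molecules and end in the same bridged skeleton. The reaction as drawn for the first of them is `COC(=O)[C:9]1=[CH:1]C[CH:6]=[CH:4]1.FC(F)[CH:5]=[O:2]>>COC(=O)[C:9]1=[CH:4][C@@H:6]2C[C@H:1]1[C@@H:5](C(F)F)[O:2]2`. The diene `COC(=O)[C:9]1=[CH:1]C[CH:6]=[CH:4]1` is a five-membered ring with the ester group on C9; C9 is double-bonded to C1, C6 is double-bonded to C4, and a methylene carbon links the two termini, C1 and C6. The dienophile `FC(F)[CH:5]=[O:2]` offers its C5-O2 double bond and carries a difluoromethyl group on C5. On every path, C5-O2 drops to a single bond, C1-C9 and C4-C6 drop to single bonds, and C9-C4 rises to a double bond. In each product, C1 and C6 are joined through the methylene carbon, through C9 and C4, and through C5 and O2. At each transition state the reacting atoms form a ring of six atoms.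

The fork lies in which end of the dienophile meets which terminus. On the meta paths, C1-C5 and C6-O2 form. On the para paths, C6-C5 and C1-O2 form. Each of these two pairings then goes under two names, exo and endo, with the difluoromethyl group as the reference group. That leaves four transition states and several open questions. How far have the new bonds come at each one? How high does each stand? Does the gap between them go with the pairing of atoms, with the exo or endo name, or with both?

The bonds come first, and they need one convention: the charges are IAO charges and the bond orders are of Wiberg's kind, in the IAO basis, at B3LYP-D3(BJ)/def2-SVP. The transition state is central in all four paths. Beginning with the exo paths, the two forming bonds have made 42% of their change in bond order on average at the transition state of the exo meta path, and the two forming bonds have made 43% of their change in bond order on average at the transition state of the exo para path. Among the endo paths, the two forming bonds have made 42% of their change in bond order on average at the transition state of the endo meta path, and the two forming bonds have made 43% of their change in bond order on average at the transition state of the endo para path.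

How high do these four saddle points stand? For the energies, unless something else is named, barriers are counted from the separated molecules and given in electronic energy, in the gas phase, at ωB97M-V/def2-TZVP//B3LYP-D3(BJ)/def2-SVP. In rising order of the barrier in electronic energy above the separated molecules at ωB97M-V/def2-TZVP//B3LYP-D3(BJ)/def2-SVP in the gas phase: the endo para path, 12.7 kcal/mol; the exo para path, 14.4 kcal/mol, and the endo meta path, 14.6 kcal/mol, about the same; the exo meta path, 16.0 kcal/mol. Within the para pairing, the endo para path is favoured over the exo para path, of the paths computed: the barrier in electronic energy above the separated molecules at ωB97M-V/def2-TZVP//B3LYP-D3(BJ)/def2-SVP in the gas phase of the endo para path lies 1.7 kcal/mol below that of the exo para path. Across the two endo paths, the barrier in electronic energy above the separated molecules at ωB97M-V/def2-TZVP//B3LYP-D3(BJ)/def2-SVP in the gas phase of the endo meta path lies 1.9 kcal/mol above that of the endo para path. Set against the exo meta path, the barrier in electronic energy above the separated molecules at ωB97M-V/def2-TZVP//B3LYP-D3(BJ)/def2-SVP in the gas phase of the endo para path lies 3.3 kcal/mol below that of the exo meta path. The series as a whole spans a range of 3.3 kcal/mol between the lowest and the highest value of the barrier in electronic energy above the separated molecules at ωB97M-V/def2-TZVP//B3LYP-D3(BJ)/def2-SVP in the gas phase in the series.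

What do the two sides of each reaction look like in energy? In rising order of the reaction energy in electronic energy between the separate, relaxed molecules of the two sides at ωB97M-V/def2-TZVP//B3LYP-D3(BJ)/def2-SVP in the gas phase: the endo para path, -18.7 kcal/mol, and the endo meta path, -18.6 kcal/mol, and the exo para path, -18.6 kcal/mol, and the exo meta path, -18.4 kcal/mol, about the same.

The next question concerns the two forming bonds within each transition state. For the meta pairing, the bonds C1-C5 and C6-O2 can be compared directly: at the transition state of the exo meta path, C1-C5 is further along than C6-O2, and at the transition state of the endo meta path, C6-O2 is less advanced than C1-C5. The calculation assigns these two paths a synchronicity of 0.72 at the transition state of the exo meta path and a synchronicity of 0.78 at the transition state of the endo meta path. The para pairing, built from C6-C5 and C1-O2, comes to a synchronicity of 0.81 at the transition state of the exo para path and a synchronicity of 0.84 at the transition state of the endo para path.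

What charge do the diene termini carry at these saddle points? The exo meta path has -0.12 e on C1 at the transition state of the exo meta path and 0.00 e on C6. Its para partner has -0.14 e on C6 at the transition state of the exo para path and 0.02 e on C1. Turning to the endo names, the meta path has -0.12 e on C1 at the transition state of the endo meta path and 0.00 e on C6. The para path has -0.13 e on C6 at the transition state of the endo para path and 0.02 e on C1.

A second set of energies stands beside the first, for the reader to compare. It opens with a barrier on the exo meta path of 10.1 kcal/mol in electronic energy above the separated molecules at B3LYP-D3(BJ)/def2-SVP in the gas phase. Next to it stands a barrier on the exo para path of 9.5 kcal/mol in electronic energy above the separated molecules at B3LYP-D3(BJ)/def2-SVP in the gas phase. Then comes a barrier on the endo meta path of 9.5 kcal/mol in electronic energy above the separated molecules at B3LYP-D3(BJ)/def2-SVP in the gas phase. The set is completed by a barrier on the endo para path of 8.9 kcal/mol in electronic energy above the separated molecules at B3LYP-D3(BJ)/def2-SVP in the gas phase.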